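`C[C:6](C)([C:1]#[N:2])[C:4](N)=O`

Start with the bonds, class. C4-N2 forms and C4-C6 breaks. That is the whole of the bond making and breaking in `C[C:6](C)([C:1]#[N:2])[C:4](N)=O>>C[C:6](C)=[C:1]=[N:2][C:4](N)=O`. Look at the reactant `C[C:6](C)([C:1]#[N:2])[C:4](N)=O`. C6 carries two methyl groups, the cyano group made of C1 and N2, and the amide carbon C4. In the product `C[C:6](C)=[C:1]=[N:2][C:4](N)=O` the amide carbon C4 is bonded to N2, at the other end of the old cyano group. What happens to the atoms in between? As drawn, C6-C1 rises to a double bond. The triple bond N2-C1 is drawn as a double bond in the product.

Which atoms take part at the saddle point? C4, C6, C1 and N2, and there the reacting atoms form a ring of four atoms.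

Now you can ask what any reader of a paper has to ask. How high is the barrier for moving the amide group from C6 to N2? And how does that number depend on the level that is named beside it? You need a convention before any energy is quoted: the level is B3LYP-D3(BJ)/def2-SVP in the gas phase and the energies are given in electronic energy, unless something else is named; a barrier is counted from the minimum at the reactant end of the path. The saddle point and the minima on both sides were optimised once, at that level, and every other level is a single point on those structures.

Take the geometry's own level to begin with. For the reaction energy the calculation finds a reaction energy in electronic energy between the minima at the two ends of the path at B3LYP-D3(BJ)/def2-SVP in the gas phase that comes to 19.5 kcal/mol. What does the dispersion term do to the barrier? Here at B3LYP-D3(BJ)/def2-SVP, in electronic energy, the D3(BJ) dispersion term moves the barrier, counted from the minimum at the reactant end of the path, by 0.0 kcal/mol, which counts as about the same.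

Next comes a level with another name and another basis set. For this one, in electronic energy in the gas phase, the change from B3LYP-D3(BJ)/def2-SVP to M06-2X/def2-TZVP//B3LYP-D3(BJ)/def2-SVP raises the barrier, counted from the minimum at the reactant end of the path, by 3.9 kcal/mol. Its companion number is a reaction energy in electronic energy between the minima at the two ends of the path at M06-2X/def2-TZVP//B3LYP-D3(BJ)/def2-SVP in the gas phase that comes to 23.3 kcal/mol.

One level is still to come. In this case in electronic energy in the gas phase, the change from B3LYP-D3(BJ)/def2-SVP to ωB97M-V/def2-TZVP//B3LYP-D3(BJ)/def2-SVP raises the barrier, counted from the minimum at the reactant end of the path, by 5.5 kcal/mol. Between the two end points you get a reaction energy in electronic energy between the minima at the two ends of the path at ωB97M-V/def2-TZVP//B3LYP-D3(BJ)/def2-SVP in the gas phase that comes to 24.2 kcal/mol.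

What do the four barriers look like side by side? Write this line in your notes: with the saddle point and the minima on both sides kept as optimised at B3LYP-D3(BJ)/def2-SVP, the barrier in electronic energy above the minimum at the reactant end of the path in the gas phase comes to 78.2 kcal/mol at B3LYP-D3(BJ)/def2-SVP, 78.2 kcal/mol at B3LYP/def2-SVP, 82.1 kcal/mol at M06-2X/def2-TZVP and 83.7 kcal/mol at ωB97M-V/def2-TZVP.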